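How close can someone come to the barrier and the transition state of this reaction from the drawn structures alone?

Let us take that slowly, and start with what the forecaster could see: the structures, the bonds that change, the level and the medium. What it could not see was any number of the calculation. So you should stand where it stood and read the drawing before anything else.

The reaction as drawn is `C1CC[CH:2]=[N+:1]([O-:9])C1.C[C:5]#[C:3]CC#N>>C[C:5]1=[C:3](CC#N)[O:9][N:1]2CCCC[C@@H:2]21`. The step drawn here, read from left to right, is a 1,3-dipolar cycloaddition of a nitrone to an alkyne. Partner A is `[O-:9][N+:1]1=[CH:2]CCCC1`, which bears N1, C2 and O9, and partner B is `C[C:5]#[C:3]CC#N`, which bears C3 and C5.

Now read each molecule. Partner A has a ring of six atoms with N1 among them. C2 is double-bonded to N1, and O9 hangs on N1 by a single bond, with a formal positive charge on N1 and a formal negative charge on O9. In partner B a triple bond joins C3 and C5. C5 bears a methyl group, and C3 bears a cyanomethyl group.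

Two bonds form, C2-C5 and O9-C3. They close a five-membered ring of O9, N1, C2, C5 and C3. In the drawn product C2-N1 has dropped to a single bond and C5-C3 is a double bond. That product is `CC1=C(CC#N)ON2CCCC[C@H]12`.

From here the forecaster had only reasoning to go on. It thought that alkynes would react less readily than activated alkenes. The forecaster reasoned that neither the methyl nor the cyanomethyl group would give strong activation through conjugation. It reasoned that a cyclic nitrone should be a reasonably reactive dipole, which would hold the barrier down. The forecaster assumed that the entropy lost in bringing two molecules together would add to the free-energy barrier. From these arguments it concluded on one definite height.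

For the geometry, the forecaster mistook C2 for the more nucleophilic end of the dipole, which in a nitrone is the oxygen. It reasoned that the cyanomethyl group would polarise the alkyne weakly by induction, so that C3 would be the site for the oxygen. The forecaster expected the carbon-carbon bond to be the shorter of the two forming bonds at the saddle point, and it expected the carbon-oxygen bond to be the longer. It pictured an alkyne only partly bent, and it concluded that the transition state would be central.

Now turn to the calculation. It locates a saddle point with a single imaginary frequency of 388i cm-1. Along the path the bonds change in one stage.

Look at the carbon-carbon contact there: the optimised structure has a C2-C5 distance of 2.24 Å at the transition state. The forecast of 2.15 Å for C2-C5 came out 0.09 Å too short, which counts as a hit. Then look at the contact from the oxygen, where the same structure has an O9-C3 distance of 2.06 Å. The forecast of 2.30 Å for O9-C3 came out 0.24 Å too long. Set both beside the finished ring, which has a C2-C5 distance of 1.53 Å at the product end of the path and an O9-C3 distance of 1.38 Å.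

Distances alone leave one question open: where on the path does this saddle point stand? For that we need a scale. By bond order is meant the Wiberg bond order in the IAO basis, by charge the IAO charge, at B3LYP-D3(BJ)/def2-SVP. On that scale, the bond order of C2-C5 at the transition state, 0.32, and that of O9-C3, 0.32, are about the same. The bonds of the old framework count as well, and the saddle point carries a C2-N1 bond order of 1.39 at the transition state, a C5-C3 bond order of 2.42 and an O9-N1 bond order of 1.21. C2-C5 has covered 32% of the way to its product bond order, and O9-C3 has covered 31% of the way to its product bond order. The two forming bonds have made 32% of their change in bond order on average. The blind forecast that the transition state would be central does not hold: the saddle point is early.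

Has charge moved between the partners by then? Partner A has given up 0.07 e of charge at the transition state, and partner B has taken up 0.07 e of charge at the transition state. O9 is a good atom to watch: the path starts with -0.54 e on O9 at the reactant end of the path and reaches -0.45 e on O9 at the transition state.

Energies come next, and a convention goes with them: what follows is free energy (low modes after Grimme, 1 M) at ωB97M-V/def2-TZVP on geometries from B3LYP-D3(BJ)/def2-SVP in the gas phase, with each barrier counted from the separated molecules, wherever nothing else is named. Begin with the frontier orbitals of the separate partners, where the gap from the HOMO of partner B to the LUMO of partner A at B3LYP-D3(BJ)/def2-SVP, 7.1 eV, is larger than the gap from the HOMO of partner A to the LUMO of partner B at B3LYP-D3(BJ)/def2-SVP, 6.0 eV. Then ask what it costs to bend the two molecules and what their contact pays back. Here the 11.7 kcal/mol of electronic energy to distort partner A, the 12.6 kcal/mol of electronic energy to distort partner B and the electronic interaction energy of -20.4 kcal/mol between them add up to the barrier of 3.9 kcal/mol in electronic energy above the separated molecules at B3LYP-D3(BJ)/def2-SVP in the gas phase.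

Two free energies remain. The whole step comes with a reaction energy that comes to -34.4 kcal/mol between the separate, relaxed molecules of the two sides, in free energy (low modes after Grimme, 1 M) at ωB97M-V/def2-TZVP//B3LYP-D3(BJ)/def2-SVP in the gas phase. The climb itself comes out as a barrier of 22.3 kcal/mol above the separated molecules, in free energy (low modes after Grimme, 1 M) at ωB97M-V/def2-TZVP//B3LYP-D3(BJ)/def2-SVP in the gas phase. The blind forecast of 27.0 kcal/mol for the barrier in free energy (low modes after Grimme, 1 M) above the separated molecules at ωB97M-V/def2-TZVP//B3LYP-D3(BJ)/def2-SVP in the gas phase came out 4.7 kcal/mol too high.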